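`C[N:7](C)Cc1ccc(F)cc1.[CH3:1][F:6]`

The nitrogen N7 of the amine carries two methyl groups and a benzyl group, and it bears no hydrogen. The carbon C1 belongs to a methyl group, and its fourth neighbour is the fluorine F6. The benzene ring of the benzyl group holds a second fluorine para to the methylene, and that fluorine stands outside the bonds that change. The step as drawn is `C[N:7](C)Cc1ccc(F)cc1.[CH3:1][F:6]>>C[N+:7](C)(Cc1ccc(F)cc1)[CH3:1].[F-:6]`. The new bond N7-C1 forms and C1-F6 breaks. N7 ends with a formal positive charge, and F6 leaves as fluoride. The step drawn here, read from left to right, is a Menshutkin reaction (an amine with an alkyl halide).

From these structures one would expect fluoride to be the weak point of the step. The forecaster reasoned that fluoride would leave carbon reluctantly from a strong, short carbon-fluorine bond. The forecaster judged that this reluctance would set the height of the barrier. Such a substitution should run in a single stage through one transition state with no intermediate. The transition state was expected to be late because the leaving group would be poor and the ion pair at the product side only partly stabilised. The forecaster reasoned that the carbon-fluorine bond would resist stretching until the nitrogen had come close, so N7-C1 would change before C1-F6.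

The path itself is now the subject. Unless something else is named, an energy here is an electronic energy at B3LYP-D3(BJ)/ma-def2-SVP (with p functions on hydrogen) in a conductor-like polarizable continuum model of acetonitrile, and a barrier is counted from the complex of the two partners; the geometries were optimised in that medium too. Throughout, the bond orders are of Wiberg's kind, in the IAO basis. The atoms to watch are N7, C1 and F6. 4% into the stretch of the path in which the bonds change, the electronic energy at B3LYP-D3(BJ)/ma-def2-SVP (with p functions on hydrogen) in a conductor-like polarizable continuum model of acetonitrile stands at 5.4 kcal/mol above the complex of the two partners; N7-C1 is 2.41 Å long (bond order 0.08), C1-F6 is 1.46 Å long (0.78).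

Where does the transition state lie? The transition state comes at 43% of the stretch of the path in which the bonds change. The blind forecast that the transition state would be late does not hold: judged by how far the bond changes have come, the transition state is central. Up to this transition state the calculation finds a barrier in electronic energy above the complex of the two partners at B3LYP-D3(BJ)/ma-def2-SVP (with p functions on hydrogen) in a conductor-like polarizable continuum model of acetonitrile that comes to 16.5 kcal/mol. Right beside it stands a barrier in electronic energy above the complex of the two partners at ωB97M-V/def2-TZVP//B3LYP-D3(BJ)/ma-def2-SVP (with p functions on hydrogen) in a conductor-like polarizable continuum model of acetonitrile that comes to 21.7 kcal/mol. For the height, the blind forecast of 32.0 kcal/mol for the barrier in electronic energy above the complex of the two partners at B3LYP-D3(BJ)/ma-def2-SVP (with p functions on hydrogen) in a conductor-like polarizable continuum model of acetonitrile lies 15.5 kcal/mol over the calculated value.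

Where along the stretch does each bond reach the midpoint of its change? N7-C1 reaches half of its change at 49% of the stretch of the path in which the bonds change, and C1-F6 reaches half of its change at 43% of that stretch. The sequence: the blind forecast that N7-C1 would change before C1-F6 along the path has the numbers leaning against it: they put C1-F6 ahead, though not by enough on every measure for a firm call.

Past the transition state, attention returns to N7-C1 and C1-F6. 76% into the stretch of the path in which the bonds change, the electronic energy at B3LYP-D3(BJ)/ma-def2-SVP (with p functions on hydrogen) in a conductor-like polarizable continuum model of acetonitrile stands at 5.7 kcal/mol above the complex of the two partners; N7-C1 is 1.73 Å long (bond order 0.76), C1-F6 is 2.14 Å long (0.12). At 76% of that stretch the path is not yet at its end: the energy there lies 15.2 kcal/mol above the minimum at the product end of the path. Over the whole path the calculation gives a reaction energy of -9.5 kcal/mol in electronic energy between the minima at the two ends of the path at B3LYP-D3(BJ)/ma-def2-SVP (with p functions on hydrogen) in a conductor-like polarizable continuum model of acetonitrile. How many stages does the path have? The blind forecast that the path would run in one stage holds: the path has a single stage.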